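Question: for the addition of `N#C/C=C/C#N` to `COc1ccco1`, describe the step from its structures and state how high its barrier comes out at each of the levels applied to it.

Answer. The furan `CO[c:8]1o[cH:4][cH:6][cH:5]1` is a five-membered ring with one oxygen atom. C8 bears a methoxy group and is bonded to the ring oxygen; C4, on the other side of that oxygen, bears a hydrogen. C5 and C6 lie between them, each with a hydrogen. In the alkene `N#C/[CH:9]=[CH:7]/C#N`, C9 and C7 are joined by a double bond, and each carries one cyano group and one hydrogen, the two cyano groups on opposite sides of the double bond.

The product `CO[C@:8]12O[C@H:4]([CH:6]=[CH:5]1)[C@@H:7](C#N)[C@@H:9]2C#N` tells which bonds change. Two bonds form: C8-C9 forms at the carbon with the methoxy group, and C4-C7 forms at the carbon with the hydrogen. C8-C5 drops to a single bond, C6-C4 drops to a single bond, and C9-C7 drops to a single bond. C5-C6 rises to a double bond. The ring oxygen stays bonded to C8 and C4 and becomes a bridge in the bicyclic product. At the saddle point the reacting atoms form a ring of six atoms.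

The saddle point and the minima on both sides were optimised at B3LYP-D3(BJ)/def2-SVP; each other level is a single point on those geometries. How high is the barrier at the level of the geometries, and what does each other level give? Where does the product lie against the two starting molecules? On the convention, barriers are counted from the separated molecules; unless something else is named they are given in electronic energy, in the gas phase, at B3LYP-D3(BJ)/def2-SVP.

At the level of the geometries the step has a barrier in electronic energy above the separated molecules at B3LYP-D3(BJ)/def2-SVP in the gas phase that comes to 9.6 kcal/mol. Its product lies at a reaction energy in electronic energy between the separate, relaxed molecules of the two sides at B3LYP-D3(BJ)/def2-SVP in the gas phase that comes to -11.7 kcal/mol.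

The next level keeps the basis set. It yields a barrier in electronic energy above the separated molecules at PBE0-D3(BJ)/def2-SVP//B3LYP-D3(BJ)/def2-SVP in the gas phase that comes to 5.5 kcal/mol. As for the shift, set against B3LYP-D3(BJ)/def2-SVP, PBE0-D3(BJ)/def2-SVP//B3LYP-D3(BJ)/def2-SVP lowers the barrier, counted from the separated molecules, by 4.1 kcal/mol, both in electronic energy in the gas phase. For the product the calculation finds a reaction energy in electronic energy between the separate, relaxed molecules of the two sides at PBE0-D3(BJ)/def2-SVP//B3LYP-D3(BJ)/def2-SVP in the gas phase that comes to -20.6 kcal/mol.

The third level again keeps the basis set. Here the step shows a barrier in electronic energy above the separated molecules at ωB97X-D/def2-SVP//B3LYP-D3(BJ)/def2-SVP in the gas phase that comes to 11.0 kcal/mol. Set against B3LYP-D3(BJ)/def2-SVP, ωB97X-D/def2-SVP//B3LYP-D3(BJ)/def2-SVP raises the barrier, counted from the separated molecules, by 1.5 kcal/mol, both in electronic energy in the gas phase. The product comes with a reaction energy in electronic energy between the separate, relaxed molecules of the two sides at ωB97X-D/def2-SVP//B3LYP-D3(BJ)/def2-SVP in the gas phase that comes to -18.3 kcal/mol.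

The fourth level differs from the level of the geometries in basis set as well. It assigns the step a barrier in electronic energy above the separated molecules at M06-2X/def2-TZVP//B3LYP-D3(BJ)/def2-SVP in the gas phase that comes to 12.8 kcal/mol. The product is placed at a reaction energy in electronic energy between the separate, relaxed molecules of the two sides at M06-2X/def2-TZVP//B3LYP-D3(BJ)/def2-SVP in the gas phase that comes to -14.2 kcal/mol. Set against B3LYP-D3(BJ)/def2-SVP, M06-2X/def2-TZVP//B3LYP-D3(BJ)/def2-SVP raises the barrier, counted from the separated molecules, by 3.2 kcal/mol, both in electronic energy in the gas phase.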